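Let us put the step on the board: `O=C(C1CC1)N(C[CH:4]=[CH2:6])c1ncc2[nH]c3cc(Cl)ccc3c2[c:5]1>>O=C(C1CC1)N1C[C@H:4]([CH2:6])[c:5]2c1ncc1[nH]c3cc(Cl)ccc3c12`. On the left, C5 is a ring carbon carrying the unpaired electron. One of its neighbours is a carbon shared with the adjoining ring; the other bears the amide nitrogen. That nitrogen also carries a cyclopropylcarbonyl group and an allyl group. In the allyl group, C4 is the inner alkene carbon, bonded to the methylene on nitrogen and doubly bonded to the terminal carbon C6. The chain from C5 to C4 runs through the ring carbon, the amide nitrogen and that methylene, so C4-C5 closes a ring.

What happens here is an attack of an aryl radical on an allyl group that closes a five-membered ring.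

One bond forms, C4-C5, and C6-C4 drops to a single bond. On the right, the unpaired electron sits on C6. How far apart are C4 and C5 at the saddle point, and how much has the double bond stretched there? For reference, we write down C6-C4 measuring 1.33 Å at the reactant end. The computation gives a C4-C5 separation of 2.31 Å at the transition state, alongside C6-C4 measuring 1.35 Å in the transition structure. Closing the ring gives C4-C5 at 1.51 Å at the end of the path and C6-C4 measuring 1.48 Å at the end of the path.

Now we turn to the energies. For these, the zero is the starting minimum, with gas-phase free energy (298 K and 1 atm, low modes treated after Grimme). Behind both energies and geometries stands OrbMol v2 (a neural network potential). How high is this step, and where does it finish? The calculation finds a barrier of 1.5 kcal/mol. The step closes with a -35.7 kcal/mol reaction energy between the minima at either end. The path began from one initial conformer. The potential imitates ωB97M-V/def2-TZVPD.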